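`COCc1cccc([C:3]#[N+:6][S-:4])c1.Br[C:5]#[CH:2]`

Notes for myself on one series. One position varies: the ring carbon meta to the carbon that carries C3. Eight groups are tried there: methoxymethyl, methoxycarbonyl, methoxycarbonyloxy, acetyl, ethoxy, propanoyl, ethyl and acetoxy. Everything else stays the same. The alkyne is always `C#CBr`, and the other reactant is always a benzene ring carrying the chain of C3, N6 and S4, with the formal plus on N6 and the formal minus on S4. Written out for the methoxymethyl member, the reaction is `COCc1cccc([C:3]#[N+:6][S-:4])c1.Br[C:5]#[CH:2]>>COCc1cccc(-[c:3]2[n:6][s:4][cH:2][c:5]2Br)c1`.

Two bonds form in every member: C3-C5 and S4-C2. C3 and S4 are the two ends of the chain. C5 bears the bromine of the alkyne and C2 its hydrogen. Each product, as drawn, has a new five-membered ring with sulfur and nitrogen as neighbours and a bromine on one ring carbon.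

The varied group stands on the benzene ring, outside those five atoms, and none of the bonds that change touches it. One unsubstituted ring carbon lies between the carbon bearing the group and the carbon bearing C3. By the atom that joins the group to the ring, the members fall into four sets. Methoxycarbonyl (`COC(=O)c1cccc(C#[N+][S-])c1`), acetyl and propanoyl put a carbonyl carbon there. Methoxycarbonyloxy and acetoxy (`CC(=O)Oc1cccc(C#[N+][S-])c1`) put an oxygen there that carries a carbonyl. Ethoxy has an oxygen with a plain ethyl chain. Ethyl and methoxymethyl have a methylene carbon.

Open questions: how high is the barrier for each member, and what else moves along with it?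

Barriers are counted from the separated molecules; unless something else is named they are given in electronic energy, in the gas phase, at ωB97M-V/def2-TZVP//B3LYP-D3(BJ)/def2-SVP.

Set methoxymethyl beside methoxycarbonyl, and the barrier in electronic energy above the separated molecules at ωB97M-V/def2-TZVP//B3LYP-D3(BJ)/def2-SVP in the gas phase for the methoxymethyl member, 10.8 kcal/mol, and that for the methoxycarbonyl member, 10.9 kcal/mol, are about the same. With an oxygen-linked carbonyl beside a ring-bound one, the barrier in electronic energy above the separated molecules at ωB97M-V/def2-TZVP//B3LYP-D3(BJ)/def2-SVP in the gas phase for the methoxycarbonyloxy member, 10.8 kcal/mol, and that for the acetyl member, 10.7 kcal/mol, are about the same. Ethoxy and propanoyl make the next pair, and the barrier in electronic energy above the separated molecules at ωB97M-V/def2-TZVP//B3LYP-D3(BJ)/def2-SVP in the gas phase for the ethoxy member, 11.7 kcal/mol, and that for the propanoyl member, 12.5 kcal/mol, are about the same. The remaining pair is ethyl and acetoxy: the barrier in electronic energy above the separated molecules at ωB97M-V/def2-TZVP//B3LYP-D3(BJ)/def2-SVP in the gas phase for the ethyl member, 11.0 kcal/mol, and that for the acetoxy member, 10.2 kcal/mol, are about the same. Across all eight, the calculation finds a range of 2.3 kcal/mol between the lowest and the highest value of the barrier in electronic energy above the separated molecules at ωB97M-V/def2-TZVP//B3LYP-D3(BJ)/def2-SVP in the gas phase in the series.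

Does the reaction energy move from member to member with these barriers? Going through it set by set, the carbonyl carbon on the ring brings a reaction energy for the methoxycarbonyl member of -91.0 kcal/mol in electronic energy between the separate, relaxed molecules of the two sides at ωB97M-V/def2-TZVP//B3LYP-D3(BJ)/def2-SVP in the gas phase, a reaction energy for the acetyl member of -91.3 kcal/mol in electronic energy between the separate, relaxed molecules of the two sides at ωB97M-V/def2-TZVP//B3LYP-D3(BJ)/def2-SVP in the gas phase and a reaction energy for the propanoyl member of -91.2 kcal/mol in electronic energy between the separate, relaxed molecules of the two sides at ωB97M-V/def2-TZVP//B3LYP-D3(BJ)/def2-SVP in the gas phase. The oxygen-linked carbonyl groups bring a reaction energy for the methoxycarbonyloxy member of -90.9 kcal/mol in electronic energy between the separate, relaxed molecules of the two sides at ωB97M-V/def2-TZVP//B3LYP-D3(BJ)/def2-SVP in the gas phase and a reaction energy for the acetoxy member of -91.4 kcal/mol in electronic energy between the separate, relaxed molecules of the two sides at ωB97M-V/def2-TZVP//B3LYP-D3(BJ)/def2-SVP in the gas phase. Ethoxy comes in with a reaction energy for the ethoxy member of -89.7 kcal/mol in electronic energy between the separate, relaxed molecules of the two sides at ωB97M-V/def2-TZVP//B3LYP-D3(BJ)/def2-SVP in the gas phase. The methylene set has a reaction energy for the ethyl member of -89.8 kcal/mol in electronic energy between the separate, relaxed molecules of the two sides at ωB97M-V/def2-TZVP//B3LYP-D3(BJ)/def2-SVP in the gas phase and a reaction energy for the methoxymethyl member of -90.4 kcal/mol in electronic energy between the separate, relaxed molecules of the two sides at ωB97M-V/def2-TZVP//B3LYP-D3(BJ)/def2-SVP in the gas phase. Across the series the barrier in electronic energy above the separated molecules at ωB97M-V/def2-TZVP//B3LYP-D3(BJ)/def2-SVP in the gas phase shows no usable straight-line relation with the reaction energy in electronic energy between the separate, relaxed molecules of the two sides at ωB97M-V/def2-TZVP//B3LYP-D3(BJ)/def2-SVP in the gas phase.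

Next, the saddle point itself. By bond order is meant the Wiberg bond order in the IAO basis, by charge the IAO charge, at B3LYP-D3(BJ)/def2-SVP. The transition state is early in all eight members.

Which of the two new bonds has come further? Take propanoyl from the carbonyl-carbon set and acetoxy from the oxygen set. The optimised propanoyl structure has lengths of 2.40 Å for C3-C5 and 2.67 Å for S4-C2 at the transition state of the propanoyl member, and S4-C2 and C3-C5 are about equally far along at the transition state of the propanoyl member. The acetoxy structure has lengths of 2.39 Å for C3-C5 and 2.67 Å for S4-C2 at the transition state of the acetoxy member. S4-C2 and C3-C5 are about equally far along at the transition state of the acetoxy member.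

What about the charges on the two carbons that join? The ethoxy member has C3 with a charge of 0.13 e at the transition state of the ethoxy member and C5 with a charge of -0.23 e. The methoxycarbonyl member, with a carbonyl carbon at the same ring position, has C3 with a charge of 0.12 e at the transition state of the methoxycarbonyl member and C5 with a charge of -0.22 e.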